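`CCC(=O)[C@:8]1(C)[CH:5]=[CH:2][CH2:9]1`

A methyl group and a propanoyl group sit on C8 in the step `CCC(=O)[C@:8]1(C)[CH:5]=[CH:2][CH2:9]1>>CCC(=O)/[C:8](C)=[CH:5]\[CH:2]=[CH2:9]`, and the carbonyl carbon of the propanoyl group is bonded directly to C8. The step drawn here, read from left to right, is an electrocyclic ring opening of a cyclobutene. The reactant `CCC(=O)[C@:8]1(C)[CH:5]=[CH:2][CH2:9]1` contains a ring of four carbon atoms: C8 is bonded to C5, C5 to C2, C2 to C9, and C9 back to C8. C8 is a stereocentre, with four different neighbours: the methyl carbon, the carbonyl carbon, C5 and C9. C5 and C2 are the two alkene carbons of the ring, and each bears one hydrogen. C9 is the methylene carbon of the ring and bears two hydrogens. On its far side the carbonyl carbon carries an ethyl group, which stands outside the reacting atoms. The saturated carbon C8 lies between the carbonyl group and the ring double bond, so the two are not conjugated in the reactant. In the step, C8-C9 breaks. C8-C5 rises to a double bond, and C2-C9 rises to a double bond. C5-C2 drops to a single bond. The product `[CH2:9]=[CH:2]/[CH:5]=[C:8](/C)C(=O)CC` is an open-chain conjugated diene with a terminal methylene at C9, and its carbonyl group is now conjugated with the diene. C8 is now an alkene carbon bearing the methyl and propanoyl groups. As drawn, the carbonyl carbon and C2 stand cis across the C8-C5 double bond, which gives the Z configuration. Gas phase, electronic energies, barriers from the reactant at its lowest located minimum; the geometries come from B3LYP-D3(BJ)/def2-SVP. Between B3LYP/def2-SVP and B3LYP-D3(BJ)/def2-SVP this step's barrier moves by -0.8 kcal/mol: from 27.9 kcal/mol to 27.1 kcal/mol. Of its class 208 steps are computed alike: for them that move has a median of -0.7 kcal/mol, and eight of ten lie between -1.0 kcal/mol and +0.1 kcal/mol: this step lies inside that span. Add the class's median to a barrier at B3LYP/def2-SVP: in eight of ten or more of these steps the sum lay within 0.8 kcal/mol of the barrier at B3LYP-D3(BJ)/def2-SVP; on a next step of the class allow for as much. On this step itself 27.9 kcal/mol with the median added gives 27.2 kcal/mol, 0.1 kcal/mol from the 27.1 kcal/mol at B3LYP-D3(BJ)/def2-SVP: within that allowance.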